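Two bonds have to be made in `CO[c:6]1o[cH:7][cH:9][cH:4]1.Fc1cccc([CH:5]=[O:3])c1>>CO[C@@:6]12O[C@@H:7]([CH:9]=[CH:4]1)[O:3][C@@H:5]2c1cccc(F)c1`: C6-C5 and C7-O3. C6 is the furan carbon that carries the methoxy group, C7 is the furan carbon on the other side of the ring oxygen, C5 is the aldehyde carbon and O3 is its oxygen. C6-C4 drops to a single bond, C9-C7 drops to a single bond, C5-O3 drops to a single bond, and C4-C9 rises to a double bond. In the product, three bridges join C6 and C7: the ring oxygen alone, C4 with C9, and C5 with O3. The step drawn here, read from left to right, is a hetero-Diels-Alder reaction of a diene with a heterodienophile.

What shape do the reacting atoms take at the saddle point? They form a ring of six atoms, and the transition state is exo. The saddle point and the minima on both sides were optimised at B3LYP-D3(BJ)/def2-SVP, and every other level named below is a single point on those geometries.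

How high is the barrier, and what does each level make of it? The level is B3LYP-D3(BJ)/def2-SVP in the gas phase, the energies are given in electronic energy and a barrier is counted from the separated molecules, unless something else is named. The calculation finds a barrier that comes to 23.4 kcal/mol in electronic energy above the separated molecules at B3LYP-D3(BJ)/def2-SVP in the gas phase. One single point on these structures returns a barrier that comes to 33.1 kcal/mol in electronic energy above the separated molecules at B3LYP/def2-SVP//B3LYP-D3(BJ)/def2-SVP in the gas phase. Another brings a barrier that comes to 22.9 kcal/mol in electronic energy above the separated molecules at PBE0-D3(BJ)/def2-TZVP//B3LYP-D3(BJ)/def2-SVP in the gas phase. Next comes a barrier that comes to 23.4 kcal/mol in electronic energy above the separated molecules at M06-2X/6-311+G(d,p)//B3LYP-D3(BJ)/def2-SVP in the gas phase. A further single point yields a barrier that comes to 24.9 kcal/mol in electronic energy above the separated molecules at ωB97X-D/def2-SVP//B3LYP-D3(BJ)/def2-SVP in the gas phase. The series closes with a barrier that comes to 25.0 kcal/mol in electronic energy above the separated molecules at ωB97M-V/def2-TZVP//B3LYP-D3(BJ)/def2-SVP in the gas phase.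

Where does the product stand against the separated reactants? The geometry's own level returns a 6.3 kcal/mol reaction energy in electronic energy between the separate, relaxed molecules of the two sides at B3LYP-D3(BJ)/def2-SVP in the gas phase. The series then continues in the same order with a 14.3 kcal/mol reaction energy in electronic energy between the separate, relaxed molecules of the two sides at B3LYP/def2-SVP//B3LYP-D3(BJ)/def2-SVP in the gas phase. Next stands a 2.0 kcal/mol reaction energy in electronic energy between the separate, relaxed molecules of the two sides at PBE0-D3(BJ)/def2-TZVP//B3LYP-D3(BJ)/def2-SVP in the gas phase. After it comes a 1.6 kcal/mol reaction energy in electronic energy between the separate, relaxed molecules of the two sides at M06-2X/6-311+G(d,p)//B3LYP-D3(BJ)/def2-SVP in the gas phase. The fifth entry is a 2.0 kcal/mol reaction energy in electronic energy between the separate, relaxed molecules of the two sides at ωB97X-D/def2-SVP//B3LYP-D3(BJ)/def2-SVP in the gas phase. The sixth is a 0.9 kcal/mol reaction energy in electronic energy between the separate, relaxed molecules of the two sides at ωB97M-V/def2-TZVP//B3LYP-D3(BJ)/def2-SVP in the gas phase.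

How large is the step from the geometry's own level to each single point, barrier against barrier? In the order used above, set against B3LYP-D3(BJ)/def2-SVP, B3LYP/def2-SVP//B3LYP-D3(BJ)/def2-SVP raises the barrier, counted from the separated molecules, by 9.7 kcal/mol; both barriers are in electronic energy in the gas phase. Next in that order, set against B3LYP-D3(BJ)/def2-SVP, PBE0-D3(BJ)/def2-TZVP//B3LYP-D3(BJ)/def2-SVP moves the barrier, counted from the separated molecules, by 0.5 kcal/mol: the two values count as about the same; both barriers are in electronic energy in the gas phase. For the level after it, set against B3LYP-D3(BJ)/def2-SVP, M06-2X/6-311+G(d,p)//B3LYP-D3(BJ)/def2-SVP moves the barrier, counted from the separated molecules, by 0.0 kcal/mol: the two values count as about the same; both barriers are in electronic energy in the gas phase. Then set against B3LYP-D3(BJ)/def2-SVP, ωB97X-D/def2-SVP//B3LYP-D3(BJ)/def2-SVP raises the barrier, counted from the separated molecules, by 1.5 kcal/mol; both barriers are in electronic energy in the gas phase. At the end of the series, set against B3LYP-D3(BJ)/def2-SVP, ωB97M-V/def2-TZVP//B3LYP-D3(BJ)/def2-SVP raises the barrier, counted from the separated molecules, by 1.6 kcal/mol; both barriers are in electronic energy in the gas phase.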